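`C[Si](C)(C)[N:3]=[N+:7]=[N-:2].Fc1cc(F)cc([C:9]#[CH:5])c1>>C[Si](C)(C)[n:3]1[n:7][n:2][c:9](-c2cc(F)cc(F)c2)[cH:5]1`

`N#CC[N:3]=[N+:7]=[N-:2].Fc1cc(F)cc([C:9]#[CH:5])c1>>N#CC[n:3]1[n:7][n:2][c:9](-c2cc(F)cc(F)c2)[cH:5]1`

The pair shown is made of two reactions of a single class: each time, from left to right as drawn, a 1,3-dipolar cycloaddition of an azide to an alkyne.

The single change between the two structures is the group on N3: trimethylsilyl in the trimethylsilyl member, cyanomethyl in the cyanomethyl member. The left-hand side of each reaction holds two molecules, an organic azide and the same terminal alkyne. In the azide, N3 carries the group, N7 stands in the middle of the nitrogen chain with a formal positive charge, and N2 stands at its end with a formal negative charge. In the alkyne, a triple bond joins C5, which carries a hydrogen, to C9, which carries a difluorophenyl ring. The right-hand side of each reaction is one molecule, a triazole whose five-membered ring runs N3, N7, N2, C9, C5. For both members, the right-hand side has two bonds that the left-hand side lacks: N3-C5 and N2-C9, each a new bond between an end of the nitrogen chain and an alkyne carbon. Gone are the triple bond between C5 and C9, the cumulated double bonds of the nitrogen chain and both formal charges. The changed group is bonded to N3 on both sides, and N3 is an atom whose bonds change. In the trimethylsilyl member, silicon is the atom attached to N3. In the cyanomethyl member, a methylene carbon is attached to N3, and the cyano group stands one atom further off.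

Structures are not part of the comparison: reactants and products are those optimised at B3LYP-D3(BJ)/def2-SVP for both levels; right-hand side less left-hand side, taken between the separate, relaxed molecules of the two sides: that is either member's reaction energy; lower means more negative or less positive, and a lower member is named only where the two differ by more than 1.0 kcal/mol; only the level changes; the reaction energies stay electronic and in the gas phase. For the reaction energy at B3LYP-D3(BJ)/def2-SVP the calculation returns -69.4 kcal/mol for the trimethylsilyl member and -75.2 kcal/mol for the cyanomethyl member; the difference comes to 5.8 kcal/mol, and the lower value belongs to the cyanomethyl member. At B3LYP-D3(BJ)/def2-TZVP the reaction energy of the trimethylsilyl member is -60.9 kcal/mol and that of the cyanomethyl member -66.8 kcal/mol: the cyanomethyl member is lower in reaction energy by 5.9 kcal/mol. The difference, the cyanomethyl member's reaction energy less the trimethylsilyl member's, is what a formal exchange would cost or give: the cyanomethyl member's reaction forwards together with the trimethylsilyl member's backwards. The trimethylsilyl member's reaction energy shifts by +8.5 kcal/mol between B3LYP-D3(BJ)/def2-SVP and B3LYP-D3(BJ)/def2-TZVP; the cyanomethyl member's shifts by +8.4 kcal/mol; the difference was -5.8 kcal/mol and becomes -5.9 kcal/mol: a change of 0.1 kcal/mol. Within the class (697 counted pairs from 504 reactions), one reaction energy shifts by 8.3 kcal/mol and a pair's difference by 0.5 kcal/mol (median sizes); in eight pairs out of ten the difference changes by 0.9 kcal/mol at most; of 438 pairs with a lower member at B3LYP-D3(BJ)/def2-SVP, that member is still the lower at B3LYP-D3(BJ)/def2-TZVP in 390, the other one in none, and the call is too close in 48; this pair is one of the pairs counted for the class. On a further pair from this class, no correction is applied: the difference at B3LYP-D3(BJ)/def2-SVP is taken over at B3LYP-D3(BJ)/def2-TZVP, and eight times out of ten that misses by 0.9 kcal/mol or less; of the 438 ranked pairs the ranking survives in 390; one reaction energy alone shifts by 8.3 kcal/mol in the median, at least double the 0.5 kcal/mol of a difference; the accuracy of either level is not what these counts test. For this pair the rule is off by 0.1 kcal/mol, a miss within the 0.9 kcal/mol that covers eight pairs in ten; the cyanomethyl member stays the lower member, at B3LYP-D3(BJ)/def2-SVP and at B3LYP-D3(BJ)/def2-TZVP.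

How often such an estimate holds was counted on some computed cases of the class; for further cases it may hold less often.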